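How much does the barrier of this step depend on the kind of calculation, and what do I allow for on a next step like it?

Start with the drawing, `CO[C@@H]1[C@@H](C#N)[C@@H:2]2[N:4]=[N:8][C@H:7]1[CH:5]=[N:9]2>>CO[C@@H]1[C@@H](C#N)[CH:2]=[N:9][CH:5]=[CH:7]1.[N:8]#[N:4]`: the reacting carbons C2 and C7 each bear one hydrogen, the ring neighbour of C2 bears the cyano group, and the ring neighbour of C7 bears the methoxy group. The step drawn here, read from left to right, is a retro-Diels-Alder loss of dinitrogen from the bicyclic adduct of an azine and an alkene. The reactant is a bicycle whose bridgeheads C2 and C7 are joined by three bridges of two atoms each. One bridge is N4 and N8, joined by a double bond, with N4 on C2 and N8 on C7. The second is N9 and C5, also joined by a double bond, with N9 on C2 and C5 on C7. The third is the pair of saturated carbons that bear the cyano and methoxy groups. Two bonds break, C7-N8 and N4-C2, and N4 and N8 leave as dinitrogen, `N#N`, with a triple bond between them. In the six-membered ring left behind, `CO[C@H]1[CH:7]=[CH:5][N:9]=[CH:2][C@@H]1C#N`, C7-C5 rises to a double bond, C2-N9 rises to a double bond and N9-C5 drops to a single bond.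

Counted from the reactant at its lowest located minimum: electronic energies, gas phase, geometries from B3LYP-D3(BJ)/def2-SVP throughout. From B3LYP/def2-SVP to B3LYP-D3(BJ)/def2-SVP this step's barrier goes from 6.8 kcal/mol to 7.1 kcal/mol: by +0.3 kcal/mol. That move has a median of +0.3 kcal/mol in its class (376 steps computed alike) and runs from +0.1 kcal/mol to +0.6 kcal/mol in eight of ten: this step lies inside that span. In the median the class hardly moves, by +0.3 kcal/mol: what matters is the allowance; what carries over to a next step computed alike is the barrier at B3LYP/def2-SVP plus the class's median, with an allowance of 0.3 kcal/mol, as an estimate of the barrier at B3LYP-D3(BJ)/def2-SVP: in the class itself that held for eight of ten or more of the steps. On this step itself the barrier at B3LYP/def2-SVP lies 0.3 kcal/mol from the one at B3LYP-D3(BJ)/def2-SVP; the median added brings it to 7.1 kcal/mol, 0.0 kcal/mol away: within the allowance. This step belongs to the 376 steps counted.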